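`FC(F)[CH2:4][OH:8].CC[C:7](C(F)F)=[O:9]`

Notes on this one, starting from the drawing. The alcohol carbon C4 carries the difluoromethyl group, the hydroxyl oxygen O8 with its H8, and two hydrogens, one of them H4. The carbonyl carbon C7 carries a second difluoromethyl group and an ethyl group, and it is double-bonded to O9. The reaction as drawn: `FC(F)[CH2:4][OH:8].CC[C:7](C(F)F)=[O:9]>>FC(F)[CH:4]=[O:8].CC[C@@H:7](C(F)F)[OH:9]`. The step drawn here, read from left to right, is an uncatalysed transfer of two hydrogens from an alcohol to a carbonyl group. Reading the two sides against each other: H4-C4 and O8-H8 break, H4-C7 and H8-O9 form. C4-O8 rises to a double bond and C7-O9 drops to a single bond.

The forecaster reasoned that moving H4 as a hydride from C4 to C7 while shuttling H8 between O8 and O9 would demand a large reorganisation of charge and geometry. The forecaster argued that the difluoromethyl group on C4 should make H4 a poorer hydride donor. It expected the group on C7 to make C7 a better hydride acceptor. It concluded that the two effects should roughly cancel. The forecaster thought the proton motion would be the easy part and the hydride bridge the stiff part. It expected O8-H8 to change before H4-C7 along the path. The forecaster pictured a single passage through one transition state, in one stage. The forecaster judged the overall exchange to be only modestly uphill, so it expected a central transition state.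

Now the calculation. Two conventions from here on: unless the sentence names something else, read every energy as electronic energy at B3LYP-D3(BJ)/def2-SVP in the gas phase and every barrier as measured from the complex of the two partners. And for the bonds, the charges are IAO charges and the bond orders are of Wiberg's kind, in the IAO basis.

Look at H4 between C4 and C7, and at H8 between O8 and O9. 23% into the stretch of the path in which the bonds change, the electronic energy at B3LYP-D3(BJ)/def2-SVP in the gas phase stands at 17.0 kcal/mol above the complex of the two partners; H4-C7 is 1.73 Å long (bond order 0.09), H8-O9 is 1.51 Å long (0.15), H4-C4 is 1.12 Å long (0.83), O8-H8 is 0.99 Å long (0.72).

Where does the transition state lie? The transition state comes at 48% of the stretch of the path in which the bonds change. The blind forecast that the transition state would be central holds: at the transition state the four forming and breaking bonds stand, on average, at 51% of their change in bond order; under 40% counts as early and over 60% as late, so it is central; the per cent of the stretch measures something else, the place on the way.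

How high is the saddle? The calculation gives a barrier of 37.2 kcal/mol above the complex of the two partners, in electronic energy at ωB97M-V/def2-TZVP//B3LYP-D3(BJ)/def2-SVP in the gas phase. Beside it stands a barrier of 30.8 kcal/mol above the complex of the two partners, in electronic energy at B3LYP-D3(BJ)/def2-SVP in the gas phase. The blind forecast of 43.0 kcal/mol for the barrier in electronic energy above the complex of the two partners at B3LYP-D3(BJ)/def2-SVP in the gas phase came out 12.2 kcal/mol too high.

Do the bonds change together or one after the other? Along the path H8-O9 and H4-C7 change together. The blind forecast that the path would run in one stage holds: along the path the bonds change in one stage. As for the sequence, the forecast that O8-H8 would change before H4-C7 along the path stays open: the calculation does not settle it.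

Back to the two breaking bonds, H4-C4 and O8-H8. 74% into the stretch of the path in which the bonds change, the electronic energy at B3LYP-D3(BJ)/def2-SVP in the gas phase stands at 20.3 kcal/mol above the complex of the two partners; H4-C7 is 1.12 Å long (bond order 0.79), H8-O9 is 0.99 Å long (0.74), H4-C4 is 1.67 Å long (0.12), O8-H8 is 1.57 Å long (0.13).

At 74% of that stretch the path is not yet at its end: the energy there lies 13.8 kcal/mol above the minimum at the product end of the path. Next comes a 6.5 kcal/mol reaction energy between the minima at the two ends of the path, in electronic energy at B3LYP-D3(BJ)/def2-SVP in the gas phase.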